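`CC[C:3]#[N+:2][CH-:8]/[CH:4]=[CH:7]/C`

A: The one bond to make is C3-C7 in `CC[C:3]#[N+:2][CH-:8]/[CH:4]=[CH:7]/C>>CC[C:3]1=[N:2][CH:8]=[CH:4][C@@H:7]1C`. As drawn, no bond breaks. C8-C4 rises to a double bond. C4-C7 drops to a single bond, and C3-N2 drops from a triple to a double bond.

B: Where do those atoms sit in the open chain?

A: The chain runs from C3 through N2, C8 and C4 to C7. C3 bears the ethyl group and C7 the methyl group. N2 carries a formal positive charge and C8 a formal negative one. The product as drawn is a ring of five atoms with no formal charge.

A: The step drawn here, read from left to right, is a 1,5-electrocyclisation of a C-vinyl nitrile ylide.

B: Then the questions are open. How high is the saddle point between the two ends, and what does "the barrier" stand for when we quote it? From which point is it counted, and what happens to the number when the method or the surroundings change?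

A: Start with one way of counting. The level is ωB97M-V/def2-TZVP//B3LYP-D3(BJ)/def2-SVP in the gas phase, the energies are given in electronic energy and a barrier is counted from the reactant at its lowest located minimum, unless something else is named. For this step, the calculation finds a barrier that comes to 9.8 kcal/mol in electronic energy above the reactant at its lowest located minimum at ωB97M-V/def2-TZVP//B3LYP-D3(BJ)/def2-SVP in the gas phase.

B: There is one molecule here, with a minimum at the reactant end of the path. What does a count from that point give?

A: That count shows a barrier that comes to 9.8 kcal/mol in electronic energy above the minimum at the reactant end of the path at ωB97M-V/def2-TZVP//B3LYP-D3(BJ)/def2-SVP in the gas phase.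

B: Now hold the structures and vary the method. What happens to the number?

A: Keeping the structures of the saddle point and of the minima on both sides as B3LYP-D3(BJ)/def2-SVP gave them, the barrier in electronic energy above the reactant at its lowest located minimum in the gas phase is 12.9 kcal/mol at B3LYP-D3(BJ)/def2-SVP, 13.2 kcal/mol at B3LYP/6-31G(d), 11.6 kcal/mol at B3LYP-D3(BJ)/6-31G(d), 11.9 kcal/mol at ωB97X-D/def2-TZVP and 9.8 kcal/mol at ωB97M-V/def2-TZVP.

B: How does each compare with the method that supplied the geometries?

A: Going from B3LYP-D3(BJ)/def2-SVP to B3LYP/6-31G(d)//B3LYP-D3(BJ)/def2-SVP, in electronic energy in the gas phase, moves the barrier, counted from the reactant at its lowest located minimum, by 0.3 kcal/mol: the two values count as about the same.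

B: Which comes next?

A: Going from B3LYP-D3(BJ)/def2-SVP to B3LYP-D3(BJ)/6-31G(d)//B3LYP-D3(BJ)/def2-SVP, in electronic energy in the gas phase, lowers the barrier, counted from the reactant at its lowest located minimum, by 1.3 kcal/mol.

B: And the one after that?

A: Going from B3LYP-D3(BJ)/def2-SVP to ωB97X-D/def2-TZVP//B3LYP-D3(BJ)/def2-SVP, in electronic energy in the gas phase, moves the barrier, counted from the reactant at its lowest located minimum, by 1.0 kcal/mol: the two values count as about the same.

B: Now the surroundings. What happens to the barrier inside a continuum?

A: Take one solvent to begin with. Going from the gas phase to a conductor-like polarizable continuum model of acetonitrile at B3LYP-D3(BJ)/def2-SVP, in electronic energy, moves the barrier, counted from the reactant at its lowest located minimum, by 0.5 kcal/mol: the two values count as about the same. Beside it, going from the gas phase to the SMD (solvation model based on density) continuum model of acetonitrile at B3LYP-D3(BJ)/def2-SVP, in electronic energy, moves the barrier, counted from the reactant at its lowest located minimum, by 0.1 kcal/mol: the two values count as about the same.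

B: And the second solvent?

A: Going from the gas phase to a conductor-like polarizable continuum model of toluene at B3LYP-D3(BJ)/def2-SVP, in electronic energy, moves the barrier, counted from the reactant at its lowest located minimum, by 0.2 kcal/mol: the two values count as about the same. Beside it, going from the gas phase to the SMD (solvation model based on density) continuum model of toluene at B3LYP-D3(BJ)/def2-SVP, in electronic energy, moves the barrier, counted from the reactant at its lowest located minimum, by 0.6 kcal/mol: the two values count as about the same.

B: Where does the step lead?

A: The step has a reaction energy that comes to -48.1 kcal/mol in electronic energy between the minima at the two ends of the path at ωB97M-V/def2-TZVP//B3LYP-D3(BJ)/def2-SVP in the gas phase. The same step has a reaction energy that comes to -38.0 kcal/mol in electronic energy between the minima at the two ends of the path at B3LYP-D3(BJ)/def2-SVP in the gas phase.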